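`C[C:3](C)=[CH:1]N.C[C:6](=O)[NH2:2]`

C3 of the enamine bears two methyl groups, and C1, the other end of its double bond, bears an amino group and one hydrogen. In the amide, C6 bears a methyl group and the carbonyl oxygen, and N2 is the amide nitrogen with its two hydrogens. The reaction as drawn is `C[C:3](C)=[CH:1]N.C[C:6](=O)[NH2:2]>>C[C:6](=O)[C:3](C)(C)[CH:1](N)[NH2:2]`. C6-C3 forms and N2-C1 forms, while C6-N2 breaks, and C3-C1 drops to a single bond. In the drawn product C3 carries two methyl groups, C1 and C6, C1 carries both nitrogens, and C6 keeps its oxygen and its methyl group. The reacting atoms C6, C3, C1 and N2 form a ring of four atoms in the transition state.

The forecaster pictured an attack of the nucleophilic C3 on C6, with N2 then captured by C1. The carbonyl oxygen was expected to serve as an electron sink during the attack and to give its charge back as the nitrogen departs. The forecaster reasoned that the two methyl groups on C3 would make the approach to C6 costly. It argued that the amide nitrogen should be a poor leaving group, with its lone pair delocalized into the carbonyl. The amino group on C1 should make that carbon a weak electrophile, and the nitrogen should find little driving force to add there until the double bond had been disrupted. Charge separation during the attack was expected to go unrelieved, with no proton relay at hand. All of this was expected to make the barrier very high. The forecaster expected C6-C3 to form before C6-N2 would break, because the carbonyl oxygen could absorb the incoming electron density. Migration of the nitrogen would then come as a second, later motion, which was expected to give a path in two stages. The transition state should come only after the quaternary carbon was largely assembled and the nitrogen already leaving, so it should lie late.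

The path can now be followed from the reactant end. Barriers are counted from the complex of the two partners; unless something else is named they are given in electronic energy, in the gas phase, at B3LYP-D3(BJ)/def2-SVP. By bond order is meant the Wiberg bond order in the IAO basis, by charge the IAO charge. How far apart do C6 and C3 stand, and N2 and C1, near the reactant end of the stretch? At 1% of the stretch of the path in which the bonds change the electronic energy at B3LYP-D3(BJ)/def2-SVP in the gas phase is 18.7 kcal/mol above the complex of the two partners, with C6-C3 at 2.54 Å (bond order 0.05), N2-C1 at 2.72 Å (0.01), C6-N2 at 1.42 Å (1.08).

The next place to look is the saddle point, where the ring of four atoms stands. Where along the stretch does it lie, and what do the three bonds look like there? The transition state comes at 49% of the stretch of the path in which the bonds change; at 49% of the stretch of the path in which the bonds change the electronic energy at B3LYP-D3(BJ)/def2-SVP in the gas phase is 50.1 kcal/mol above the complex of the two partners, with C6-C3 at 1.72 Å (bond order 0.69), N2-C1 at 2.13 Å (0.32), C6-N2 at 1.56 Å (0.80). C6-C3 is further along than N2-C1 at the transition state, and at the transition state, C6-N2 is less advanced than C6-C3. The climb to the saddle point comes out as a barrier of 50.1 kcal/mol in electronic energy above the complex of the two partners at B3LYP-D3(BJ)/def2-SVP in the gas phase. Beside it stands a barrier of 49.9 kcal/mol in electronic energy above the complex of the two partners at ωB97M-V/def2-TZVP//B3LYP-D3(BJ)/def2-SVP in the gas phase. For the height of the saddle point, the blind forecast of 44.0 kcal/mol for the barrier in electronic energy above the complex of the two partners at B3LYP-D3(BJ)/def2-SVP in the gas phase was 6.1 kcal/mol too low. The blind forecast that the transition state would be late does not hold: judged by how far the bond changes have come, the transition state is central.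

Do the bonds change together or one after the other? C6-C3 is half changed at 35% of the stretch of the path in which the bonds change, N2-C1 is half changed at 58% of that stretch, and C6-N2 is half changed at 66% of that stretch. Along the path C6-C3 changes before N2-C1. Turning to the two bonds at C6, the blind forecast that C6-C3 would change before C6-N2 along the path holds: along the path C6-N2 lags behind C6-C3. The forecast that the path would run in two stages does not hold: the path has a single stage.

What remains of the old bond at C6, and how do the two new bonds stand, at the far end of the stretch? At 99% of the stretch of the path in which the bonds change the electronic energy at B3LYP-D3(BJ)/def2-SVP in the gas phase is 13.6 kcal/mol above the complex of the two partners, with C6-C3 at 1.56 Å (bond order 0.91), N2-C1 at 1.48 Å (0.97), C6-N2 at 2.19 Å (0.13). The point at 99% of that stretch is not the path's end: its energy stands 10.0 kcal/mol above the minimum at the product end of the path. The calculation gives a 3.6 kcal/mol reaction energy in electronic energy between the minima at the two ends of the path at B3LYP-D3(BJ)/def2-SVP in the gas phase.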